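What could the forecaster see, and what was hidden? It saw the two drawn structures, the list of bonds that change, and the method. It saw no number at all. I work from the same drawings.

The reactant is `C[CH:8]([O:4]O)/[CH:2]=[CH:6]/C`. The product is `C/[CH:8]=[CH:2]\[CH:6](C)[O:4]O`. I read the bonds. O4 sits on C8 in the reactant and on C6 in the product. C8-O4 breaks. C6-O4 forms. C6-C2 drops to a single bond. C2-C8 rises to a double bond. The second oxygen stays on O4 on both sides. The reacting atoms are O4, C8, C2 and C6, so they make a ring of four atoms at the saddle point. C8 and C6 each carry one methyl group. The alkene is drawn trans in the reactant and cis in the product.

Now the forecast. The forecaster pictured O4 bridging the two outer carbons while the three carbons share their bonding. It reasoned that one atom keeping two partial bonds at once would be electronically costly. It thought the two fragments would be almost separated at the saddle point. The barrier should therefore be high, in the forecaster's view. The forecaster argued that the two methyl groups would help both ends equally, so they should bring the barrier down somewhat and should bias neither side. The forecaster judged the two carbons to be equivalent in substitution, so it expected a central transition state. It expected the cis product to be a little less stable, so it thought the forming bond should be marginally the longer of the two, but this runs Hammond's postulate backwards: a less stable product would imply a later transition state and a shorter forming bond.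

I turn to the geometry. The calculation gives lengths of 2.23 Å for C8-O4 and 2.21 Å for C6-O4 at the transition state. I put the two lengths side by side: C8-O4 at the transition state, 2.23 Å, and C6-O4, 2.21 Å, are about the same.

How far has each bond come? A word on definitions: bond orders are Wiberg bond orders in the IAO basis and charges are IAO charges, at B3LYP-D3(BJ)/def2-SVP on the data set's geometries. The calculation gives C8-O4 with a bond order of 0.35 at the transition state and C6-O4 with a bond order of 0.36. The carbon frame shows C2-C8 with a bond order of 1.45 and C6-C2 with a bond order of 1.44. On the shares of change: C8-O4 has made 65% of its change in bond order, and C6-O4 has made 38% of its change in bond order. On the mean: the two forming and breaking bonds have made 51% of their change in bond order on average. For the charges the calculation gives a charge of -0.37 e on O4, beside a charge of 0.01 e on C8 and a charge of 0.01 e on C6.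

Now I need energies. The convention: the level is B3LYP-D3/TZVP in the gas phase and the energies are given in electronic energy, unless something else is named; a barrier is counted from the reactant as the data set optimised it on its own. The saddle point and the energies, at B3LYP-D3/TZVP, come from the RGD1 data set, which assigned the saddle point to this reaction with a trained classifier and reports no path followed from it at a DFT level; ours, on the data set's geometries, are the bond orders and charges, at B3LYP-D3(BJ)/def2-SVP. The data set lists this step in the opposite direction: the side told here as the reactant is the one that it lists as the product, and the barrier told here is counted from the data set's own energies of the saddle point and of that side.

How high is the climb? The calculation gives a barrier in electronic energy at B3LYP-D3/TZVP in the gas phase (above the reactant as the data set optimised it on its own) that comes to 46.4 kcal/mol. For the two sides it gives a reaction energy in electronic energy at B3LYP-D3/TZVP in the gas phase (between the molecules of the two sides, each as the data set optimised it on its own) that comes to -1.0 kcal/mol. For the way back it gives a reverse barrier in electronic energy at B3LYP-D3/TZVP in the gas phase (above the product as the data set optimised it on its own) that comes to 47.4 kcal/mol.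

I go through the items one at a time. On the barrier: the blind forecast of 43.0 kcal/mol for the barrier in electronic energy at B3LYP-D3/TZVP in the gas phase (above the reactant as the data set optimised it on its own) was 3.4 kcal/mol too low. On the look of the transition state: the blind forecast that the transition state would be central holds: this is a central transition state. On the breaking bond: the blind forecast of 2.02 Å for C8-O4 at the transition state was 0.21 Å too short. On the forming bond: the forecast of 2.08 Å for C6-O4 was 0.13 Å too short, which counts as a hit.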